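The forecaster pictured a six-membered cyclic shift of electrons as soon as it saw the imine and the branched alkene joined by one short chain. The open-chain reactant is `[H]/[N:5]=[CH:4]\CC[C:1](=[CH2:8])[CH3:6]` and the cyclic product is `C1C[CH:4]([NH2:5])[CH2:8][C:1]1=[CH2:6]`. Reading the two drawings against each other gives the changes. C4-C8 forms between the imine carbon and the terminal methylene carbon of the alkene. C6-H6 breaks at the methyl group, and N5-H6 forms at the imine nitrogen. C1-C8 drops to a single bond, C6-C1 rises to a double bond, and C4-N5 drops to a single bond. Two methylene groups link C4 to C1, so the product holds a carbocycle of five atoms that carries an amino group and an exocyclic methylene group.

For the barrier, the forecaster reasoned that a strong bond from carbon to hydrogen would have to be stretched and the alkene pi bond given up before the new sigma bonds could pay anything back. The forecaster thought that the tether would do little for the electronic barrier. It reasoned that the lone pair on nitrogen should make the imine a somewhat better acceptor for the migrating hydrogen than a carbon end would be, and that this should help slightly. For the geometry, the forecaster expected the hydrogen to sit roughly midway between C6 and N5, with both of its bonds stretched beyond their resting lengths. The forecaster argued that an energy-releasing reaction over a high barrier should place the transition state in the middle of the path, so its guess was a central one.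

In the optimised saddle point the reacting atoms form a ring of six atoms, and the path runs in one stage. The migrating hydrogen comes next. The methyl bond starts with C6-H6 measuring 1.10 Å at the reactant end of the path, and the saddle point has C6-H6 measuring 1.46 Å at the transition state. On this length, the forecast of 1.38 Å for C6-H6 is 0.08 Å shorter than the calculated value and counts as a hit. At the nitrogen side the calculation finds N5-H6 measuring 1.28 Å, against N5-H6 measuring 1.02 Å at the product end of the path. The blind forecast of 1.32 Å for N5-H6 at the transition state is 0.04 Å longer than the calculated value and counts as a hit. The ring-closing contact appears as C4-C8 measuring 2.25 Å, and the finished bond as C4-C8 measuring 1.55 Å at the product end of the path. The saddle point carries a single imaginary frequency of 1409i cm-1. Within that motion, of the stretching of the three forming and breaking bonds in the imaginary mode, C6-H6 makes up 52%, and of the stretching of the three forming and breaking bonds in the imaginary mode, N5-H6 makes up 48%.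

How far has each bond come at this point? One convention is needed: by bond order is meant the Wiberg bond order in the IAO basis, by charge the IAO charge. For the two new bonds, the bond order of C4-C8 at the transition state, 0.37, is smaller than that of N5-H6, 0.50. The bond being given up appears as C6-H6 with a bond order of 0.40 at the transition state. Among the three bonds that only change their order, the computed structure has C1-C8 with a bond order of 1.49, C6-C1 with a bond order of 1.35 and C4-N5 with a bond order of 1.43. In terms of progress, C4-C8 has covered 38% of the way to its product bond order, while N5-H6 has covered 53% of the way to its product bond order. For the methyl bond, C6-H6 has covered 58% of the way to its product bond order. On average the three forming and breaking bonds stand at 50% of their change in bond order. As to where the saddle point lies on the path, the blind forecast that the transition state would be central holds: the saddle point is central.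

The energies remain, and they share one convention: unless something else is named, an energy here is an electronic energy at B3LYP-D3(BJ)/def2-SVP in the gas phase, and a barrier is counted from the minimum at the reactant end of the path. From the open chain to the ring the calculation gives a -10.2 kcal/mol reaction energy in electronic energy between the minima at the two ends of the path at B3LYP-D3(BJ)/def2-SVP in the gas phase. Two single-point levels on the same geometries were also applied to the climb. One of them yields a 49.7 kcal/mol barrier in electronic energy above the minimum at the reactant end of the path at M06-2X/def2-TZVP//B3LYP-D3(BJ)/def2-SVP in the gas phase. The other yields a 50.2 kcal/mol barrier in electronic energy above the minimum at the reactant end of the path at ωB97M-V/def2-TZVP//B3LYP-D3(BJ)/def2-SVP in the gas phase. At the level of the geometry itself the climb comes out as a 46.2 kcal/mol barrier in electronic energy above the minimum at the reactant end of the path at B3LYP-D3(BJ)/def2-SVP in the gas phase. Regarding this height, the blind forecast of 32.0 kcal/mol for the barrier in electronic energy above the minimum at the reactant end of the path at B3LYP-D3(BJ)/def2-SVP in the gas phase lies 14.2 kcal/mol under the calculated value.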